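`COc1ccc([C:1]2=[C:9](C#N)[C@@H:8]3O[C@H:7]2[CH:4]=[CH:2]3)cc1`

A para-methoxyphenyl group on C1 and a cyano group on C9 stand next to the reacting atoms C7 and C8 in the reaction `COc1ccc([C:1]2=[C:9](C#N)[C@@H:8]3O[C@H:7]2[CH:4]=[CH:2]3)cc1>>COc1ccc(-[c:1]2[c:9](C#N)[cH:8]o[cH:7]2)cc1.[CH:2]#[CH:4]`. The step drawn here, read from left to right, is a retro-Diels-Alder loss of an alkyne from a 7-oxanorbornadiene to a furan. The reactant is a bicycle with two bridgehead carbons, C7 and C8, and three links between them. One link is a single oxygen atom. The second is the pair C1 and C9, joined by a double bond, with C1 bonded to C7 and C9 bonded to C8. The third is the pair C4 and C2, also joined by a double bond, with C4 bonded to C7 and C2 bonded to C8. C7, C8, C4 and C2 each carry one hydrogen. On the product side stand two separate molecules. One is the furan, whose ring has five members, one of them oxygen. That ring runs through C1, C9, C8, the oxygen and C7. The other molecule is the alkyne, made up of C2 and C4 with their hydrogens. Two bonds break: C8-C2 and C7-C4. No new bond joins atoms that were apart in the reactant. C8-C9 rises to a double bond, and C1-C7 rises to a double bond in the same step. C9-C1 drops to a single bond. C4-C2, double in the reactant, is triple in the alkyne. A reaction energy is the difference between the separate, relaxed molecules of the two sides; the two levels differ in how the energy is computed, not in the structures: the geometries are those of B3LYP-D3(BJ)/def2-SVP; electronic energies in the gas phase are used throughout. This step's reaction energy reads 20.6 kcal/mol at B3LYP-D3(BJ)/def2-SVP and 16.3 kcal/mol at B3LYP-D3(BJ)/def2-TZVP, a shift of -4.3 kcal/mol. Over 242 counted steps of this class, the shift has a median of -4.5 kcal/mol, eight of ten from -6.1 kcal/mol to -3.8 kcal/mol; this step is among those counted and lies inside that span. As to a further step of the class, the reaction energy at B3LYP-D3(BJ)/def2-TZVP is estimated as the one at B3LYP-D3(BJ)/def2-SVP less 4.5 kcal/mol, give or take 1.6 kcal/mol (how far that span reaches from its median); what the margin covers is the shift's spread among the counted steps, not the error of either level. On this step: 20.6 kcal/mol less 4.5 kcal/mol gives 16.1 kcal/mol, where B3LYP-D3(BJ)/def2-TZVP gives 16.3 kcal/mol; the difference, 0.2 kcal/mol, is inside the margin.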